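Which groups sit on the reacting atoms of `CC(=O)[C:6]#[N+:5][N-:9]C.Fc1ccc([C:8]#[CH:2])cc1>>CC(=O)[c:6]1[n:5][n:9](C)[c:8](-c2ccc(F)cc2)[cH:2]1`? The acetyl group sits on C6 and the methyl group on N9, with N5 between them. The fluorophenyl group sits on C8, and C2 carries a hydrogen. Two bonds must form, C6-C2 and N9-C8, and the product carries a five-membered ring.

As drawn, from left to right, this step is a 1,3-dipolar cycloaddition of a nitrile imine to an alkyne.

What could one expect from the structures alone? The forecaster reasoned that the acetyl group would pull electron density out of the dipole and lower its unoccupied orbital. It expected the dipole to reach the transition state with a modest distortion. The forecaster concluded that both points should keep the barrier down. On the energy of the whole step, the forecaster reasoned that a charge-separated dipole and an alkyne would trade two pi bonds for two sigma bonds. It expected conjugation of the acetyl and aryl groups with the new ring to add further stabilization. It concluded that the step should run downhill.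

Before any number can mean anything, a sceptic must ask what kind of number it is. Throughout, energies are given in electronic energy at ωB97M-V/def2-TZVP//B3LYP-D3(BJ)/def2-SVP in the gas phase and a barrier is counted from the separated molecules, unless something else is named.

So how high is the saddle point on that convention? The calculation finds a barrier that comes to 5.9 kcal/mol in electronic energy above the separated molecules at ωB97M-V/def2-TZVP//B3LYP-D3(BJ)/def2-SVP in the gas phase. The blind forecast of 12.0 kcal/mol for the barrier in electronic energy above the separated molecules at ωB97M-V/def2-TZVP//B3LYP-D3(BJ)/def2-SVP in the gas phase was 6.1 kcal/mol too high.

What happens once the nuclei are allowed their vibrations? The zero-point term brings a barrier that comes to 6.1 kcal/mol in electronic energy with zero-point energy above the separated molecules at ωB97M-V/def2-TZVP//B3LYP-D3(BJ)/def2-SVP in the gas phase. Enthalpy brings a barrier that comes to 6.1 kcal/mol in enthalpy above the separated molecules at ωB97M-V/def2-TZVP//B3LYP-D3(BJ)/def2-SVP in the gas phase.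

And free energy? The harmonic treatment yields a barrier that comes to 16.8 kcal/mol in free energy (harmonic, 1 atm) above the separated molecules at ωB97M-V/def2-TZVP//B3LYP-D3(BJ)/def2-SVP in the gas phase. With the low modes handled after Grimme, the answer becomes a barrier that comes to 18.8 kcal/mol in free energy (low modes after Grimme, 1 atm) above the separated molecules at ωB97M-V/def2-TZVP//B3LYP-D3(BJ)/def2-SVP in the gas phase.

Which reference state do these values assume? The standard state fixes the concentration at which each dissolved molecule is counted, and for dissolved species that means the molar scale in place of a gas pressure. The harmonic answer on that scale is a barrier that comes to 14.9 kcal/mol in free energy (harmonic, 1 M) above the separated molecules at ωB97M-V/def2-TZVP//B3LYP-D3(BJ)/def2-SVP in the gas phase. The low-mode answer on that scale is a barrier that comes to 16.9 kcal/mol in free energy (low modes after Grimme, 1 M) above the separated molecules at ωB97M-V/def2-TZVP//B3LYP-D3(BJ)/def2-SVP in the gas phase.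

From where should the count begin? The calculation also has a barrier that comes to 10.7 kcal/mol in electronic energy above the complex of the two partners at ωB97M-V/def2-TZVP//B3LYP-D3(BJ)/def2-SVP in the gas phase. The free-energy answer from that complex is a barrier that comes to 10.9 kcal/mol in free energy (low modes after Grimme, 1 M) above the complex of the two partners at ωB97M-V/def2-TZVP//B3LYP-D3(BJ)/def2-SVP in the gas phase.

How far apart do the two zeros lie? Counted from the complex of the two partners the barrier in electronic energy at B3LYP-D3(BJ)/def2-SVP in the gas phase is 8.2 kcal/mol higher than counted from the separated molecules. One caution: in a basis of this size each partner borrows the other's basis functions once the two are close, which lowers the complex and the transition state by a few kcal/mol against the separated molecules (basis-set superposition).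

Where does the step lead? The path ends with a reaction energy that comes to -104.5 kcal/mol in electronic energy between the minima at the two ends of the path at B3LYP-D3(BJ)/def2-SVP in the gas phase. The refined energies give a reaction energy that comes to -110.4 kcal/mol in electronic energy between the minima at the two ends of the path at ωB97M-V/def2-TZVP//B3LYP-D3(BJ)/def2-SVP in the gas phase. The relaxed molecules give a reaction energy that comes to -115.2 kcal/mol in electronic energy between the separate, relaxed molecules of the two sides at ωB97M-V/def2-TZVP//B3LYP-D3(BJ)/def2-SVP in the gas phase. The blind forecast of -82.0 kcal/mol for the reaction energy in electronic energy between the separate, relaxed molecules of the two sides at ωB97M-V/def2-TZVP//B3LYP-D3(BJ)/def2-SVP in the gas phase was 33.2 kcal/mol too high.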